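A: Bonds first, by their labels, in `CC(=O)N(C)c1ccc([C:8]2=[CH:10][C:7](=[O:5])[C:4](=[O:3])[O:6]2)cc1>>CC(=O)N(C)c1ccc([C:8]([CH:10]=[C:7]=[O:5])=[O:6])cc1.[C-:4]#[O+:3]`: O6-C4 breaks, C4-C7 breaks, and no new bond forms. The step drawn here, read from left to right, is a loss of carbon monoxide from a furan-2,3-dione to an alpha-oxoketene.

B: What becomes of the atoms left behind when those two bonds are gone?

A: The five-membered ring opens. C4 leaves with O3 as `[C-]#[O+]`, and the remaining atoms make up `CC(=O)N(C)c1ccc([C:8](=[O:6])[CH:10]=[C:7]=[O:5])cc1`. In the drawing, O6-C8 rises to a double bond, C7-C10 rises to a double bond, and C10-C8 drops to a single bond.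

B: Then two things are open. How high is the saddle point of this step? And how far does that number differ from one level to another?

A: The saddle point and the minima on both sides were optimised at B3LYP-D3(BJ)/def2-SVP in gas phase. Every other level is a single point on those structures. The level is B3LYP-D3(BJ)/def2-SVP in the gas phase and the energies are given in electronic energy, unless something else is named; a barrier is counted from the reactant at its lowest located minimum.

B: So how high is it?

A: The step needs a 28.5 kcal/mol barrier in electronic energy above the reactant at its lowest located minimum at B3LYP-D3(BJ)/def2-SVP in the gas phase.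

B: Now the single points, one level after another. What comes from B3LYP/6-31G(d)?

A: That single point yields a 27.7 kcal/mol barrier in electronic energy above the reactant at its lowest located minimum at B3LYP/6-31G(d)//B3LYP-D3(BJ)/def2-SVP in the gas phase.

B: And from B3LYP-D3(BJ)/6-31G(d)?

A: Here the calculation arrives at a 27.5 kcal/mol barrier in electronic energy above the reactant at its lowest located minimum at B3LYP-D3(BJ)/6-31G(d)//B3LYP-D3(BJ)/def2-SVP in the gas phase.

B: Then ωB97X-D/def2-SVP, on the same basis set as the optimisation?

A: For that one the step has a 32.8 kcal/mol barrier in electronic energy above the reactant at its lowest located minimum at ωB97X-D/def2-SVP//B3LYP-D3(BJ)/def2-SVP in the gas phase.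

B: What do the two sides of the reaction cost, in the same order of levels, starting from the level of the optimisation?

A: The calculation finds a reaction energy in electronic energy between the separate, relaxed molecules of the two sides at B3LYP-D3(BJ)/def2-SVP in the gas phase that comes to 22.5 kcal/mol. Next comes a reaction energy in electronic energy between the separate, relaxed molecules of the two sides at B3LYP/6-31G(d)//B3LYP-D3(BJ)/def2-SVP in the gas phase that comes to 19.7 kcal/mol. Then comes a reaction energy in electronic energy between the separate, relaxed molecules of the two sides at B3LYP-D3(BJ)/6-31G(d)//B3LYP-D3(BJ)/def2-SVP in the gas phase that comes to 22.7 kcal/mol. The remaining level gives a reaction energy in electronic energy between the separate, relaxed molecules of the two sides at ωB97X-D/def2-SVP//B3LYP-D3(BJ)/def2-SVP in the gas phase that comes to 22.3 kcal/mol.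

B: Back to the barrier. How far does each single point stand from the level of the optimisation?

A: In electronic energy in the gas phase, the change from B3LYP-D3(BJ)/def2-SVP to B3LYP/6-31G(d)//B3LYP-D3(BJ)/def2-SVP moves the barrier, counted from the reactant at its lowest located minimum, by 0.7 kcal/mol, which counts as about the same.

B: And the next one?

A: In electronic energy in the gas phase, the change from B3LYP-D3(BJ)/def2-SVP to B3LYP-D3(BJ)/6-31G(d)//B3LYP-D3(BJ)/def2-SVP moves the barrier, counted from the reactant at its lowest located minimum, by 1.0 kcal/mol, which counts as about the same.

B: And the remaining one?

A: In electronic energy in the gas phase, the change from B3LYP-D3(BJ)/def2-SVP to ωB97X-D/def2-SVP//B3LYP-D3(BJ)/def2-SVP raises the barrier, counted from the reactant at its lowest located minimum, by 4.3 kcal/mol. Outside that comparison, ωB97M-V/def2-TZVP, which benchmarks usually find more accurate, gives this step a barrier of 27.8 kcal/mol and a reaction energy of +14.0 kcal/mol on the same geometries.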